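What sits at the reacting atoms of `O=C[C:1](/[CH:6]=[CH:8]\[CH:7]=[CH2:5])=[C:3]=[O:9]>>O=C[C:1]1=[CH:6][CH:8]=[CH:7][CH2:5][C:3]1=[O:9]`? C3 is the central carbon of the ketene, doubly bonded to both C1 and O9, and it bears no hydrogen. C1 carries a formyl group and the chain C6, C8, C7, C5. That chain stops at C5, a methylene end with two hydrogens.

The step drawn here, read from left to right, is a six-electron ring closure of a dienylketene to a cyclohexa-2,4-dienone.

Which sigma bond is new? C3-C5 forms, and it closes a six-membered ring of C1, C6, C8, C7, C5 and C3.

What becomes of the double bonds? C3-C1 drops to a single bond, C6-C8 drops to a single bond, and C7-C5 drops to a single bond. C1-C6 rises to a double bond, and C8-C7 rises to a double bond.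

What do the reacting atoms bear in `O=C[C:1]1=[CH:6][CH:8]=[CH:7][CH2:5][C:3]1=[O:9]`? C3 is a ring ketone carbon, bonded to C1 and C5. C5 is a ring methylene.

Measured from the reactant at its lowest located minimum, the two barriers share one level, B3LYP-D3(BJ)/def2-SVP, which also gave geometries and harmonic frequencies; the gas counts as ideal, 1 atm, 298.15 K; in this class one molecule passes through the saddle point.

A Gibbs free energy of activation adds to the electronic barrier the changes in zero-point energy, thermal enthalpy and, times minus the temperature, entropy.

In electronic energy the barrier is 8.8 kcal/mol, in free energy 10.3 kcal/mol: this step's correction comes to +1.5 kcal/mol.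

122 of this class's steps give a median correction of +1.3 kcal/mol; their middle four fifths span +0.5 kcal/mol to +2.1 kcal/mol; the step told here lies inside that range.

With only the electronic barrier of a further step in hand: add 1.3 kcal/mol, keep 0.8 kcal/mol as margin; at least four of five counted steps lay inside.

Checked on this step itself: 10.1 kcal/mol from the rule, 10.3 kcal/mol from the calculation, a distance of 0.2 kcal/mol, inside the margin.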